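In `C/[N:5]=[CH:4]/[CH-:2][N+:8]#[C:3]c1ccc([N+](=O)[O-])cc1>>C[n:5]1[cH:4][cH:2][n:8][c:3]1-c1ccc([N+](=O)[O-])cc1`, read from the left, a para-nitrophenyl group sits on C3 and a methyl group sits on N5, and these two atoms are the ends of a five-atom chain that runs C3, N8, C2, C4, N5.

The step drawn here, read from left to right, is a ring closure of a C-imidoyl nitrile ylide to an imidazole.

On the left, N8 carries a formal positive charge and is joined to C3 by a triple bond. C2 carries a formal negative charge and one hydrogen, and it is bonded to both N8 and C4. C4 carries one hydrogen of its own and is joined to N5 by a double bond. Besides the aryl group, C3 has N8 as its one other bonding partner on this side, and N5 has the methyl group and C4.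

The molecule on the right is an imidazole: the same five atoms form a five-membered ring, N5 and N8 are its two nitrogens, and C3 lies between them. Left and right are isomers. The new bond is C3-N5, and it closes the ring. Drawn with alternating single and double bonds, the ring has C3-N8 as a double bond where the left side has a triple bond. C2-C4 rises to a double bond. C4-N5 drops to a single bond. The formal charges on N8 and C2 are gone on the right.

The two reaction energies told here are taken between the reactant and the product, each at its lowest located minimum, as the product side's energy less the reactant side's; throughout this class one molecule becomes another; energies, geometries and harmonic frequencies alike come from B3LYP-D3(BJ)/def2-SVP, gas phase. A correction of +3.4 kcal/mol leads from this step's reaction energy of -58.3 kcal/mol in electronic energy to -54.9 kcal/mol with zero-point energy. Zero-point energy is what vibrations hold even at absolute zero, and the correction is its change from the reactant side to the product side; as many molecules leave as entered, and what changes is how stiff the vibrations are. Across all classes, over 17,607 computed steps in which one molecule becomes another (none larger than 26 non-hydrogen atoms), the median correction is 0.0 kcal/mol, four in five from -0.9 kcal/mol to +1.9 kcal/mol; where no class is known, the rule by the count of molecules adds nothing to the electronic reaction energy; keep a margin of 1.9 kcal/mol. Among 77 counted steps of this class the median correction is +3.0 kcal/mol; +2.7 kcal/mol to +3.3 kcal/mol holds four in five; this step's own correction lies over that range. Knowing the class sharpens the estimate: add 3.0 kcal/mol to the electronic reaction energy of a further step to reach the one with zero-point energy, margin 0.3 kcal/mol, and at least four in five of the counted corrections lie that near the median; both margins are on the correction between the two kinds of energy, neither on the level's own error. This step by the count of molecules: -58.3 kcal/mol unchanged, against -54.9 kcal/mol from the calculation, a gap of 3.4 kcal/mol, outside the count's margin of 1.9 kcal/mol. By the class's rule the estimate is -58.3 kcal/mol plus 3.0 kcal/mol, or -55.3 kcal/mol: a gap of 0.4 kcal/mol to the computed -54.9 kcal/mol, outside that rule's margin of 0.3 kcal/mol; here the class's rule comes nearer. With the geometries unchanged, a better level, ωB97M-V/def2-TZVP, gives this step an electronic reaction energy of -67.9 kcal/mol.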